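Which number do people mean when they say "the barrier" of a step, and can one saddle point really have several?

Let us start from the bonds in the reaction itself, `[CH3:1][OH:9].COC[C:4](c1cccc(C(F)(F)F)c1)=[O:8]>>[CH2:1]=[O:9].COC[C@@H:4](c1cccc(C(F)(F)F)c1)[OH:8]`. H1-C4 forms and H9-O8 forms, while H1-C1 breaks and O9-H9 breaks. Read that atom by atom: hydrogen H1 leaves carbon C1 of `[CH3:1][OH:9]` and arrives on the carbonyl carbon C4 of `COC[C:4](=[O:8])c1cccc(C(F)(F)F)c1`, and hydrogen H9 leaves oxygen O9 and arrives on the carbonyl oxygen O8. C1-O9 rises to a double bond and C4-O8 drops to a single bond. The alcohol ends as `C=O` and the ketone as `COC[C@H:4]([OH:8])c1cccc(C(F)(F)F)c1`. Around C4 the rest stays as drawn: the methoxymethyl arm and the ring with its trifluoromethyl group.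

The step drawn here, read from left to right, is an uncatalysed transfer of two hydrogens from an alcohol to a carbonyl group.

Now come the points that the drawing leaves open. How high does the saddle point stand? Counted from what, in which kind of energy, and by which method? If the method changes and the structures stay, what happens to the number?

A barrier needs a stated convention before it means anything, so let us fix ours. Throughout, energies are given in electronic energy at ωB97M-V/def2-TZVP//B3LYP-D3(BJ)/def2-SVP in the gas phase, unless something else is named, and a barrier is counted from the separated molecules.

The calculation assigns this step a barrier of 30.7 kcal/mol in electronic energy above the separated molecules at ωB97M-V/def2-TZVP//B3LYP-D3(BJ)/def2-SVP in the gas phase.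

That is one number for one saddle point. Now take your second question. Hold the structures fixed, and change only the method that evaluates their energy.

Keeping the structures of the saddle point and of the minima on both sides as B3LYP-D3(BJ)/def2-SVP gave them, the barrier in electronic energy above the separated molecules in the gas phase is 22.0 kcal/mol at B3LYP-D3(BJ)/def2-SVP, 26.4 kcal/mol at B3LYP-D3(BJ)/6-31G(d), 25.8 kcal/mol at ωB97X-D/def2-SVP, 30.2 kcal/mol at ωB97X-D/def2-TZVP and 30.7 kcal/mol at ωB97M-V/def2-TZVP.

Those are five barriers of one saddle point, each tied to the level named beside it. Each can also be measured against the level that produced the geometries. Taking the entries in turn, going from B3LYP-D3(BJ)/def2-SVP to B3LYP-D3(BJ)/6-31G(d)//B3LYP-D3(BJ)/def2-SVP, in electronic energy in the gas phase, raises the barrier, counted from the separated molecules, by 4.4 kcal/mol. For the next entry, going from B3LYP-D3(BJ)/def2-SVP to ωB97X-D/def2-SVP//B3LYP-D3(BJ)/def2-SVP, in electronic energy in the gas phase, raises the barrier, counted from the separated molecules, by 3.8 kcal/mol. For the entry after that, going from B3LYP-D3(BJ)/def2-SVP to ωB97X-D/def2-TZVP//B3LYP-D3(BJ)/def2-SVP, in electronic energy in the gas phase, raises the barrier, counted from the separated molecules, by 8.1 kcal/mol.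

Last comes where the step leads, from the minimum at one end of the path to the minimum at the other.

The step shows a 4.8 kcal/mol reaction energy in electronic energy between the minima at the two ends of the path at ωB97M-V/def2-TZVP//B3LYP-D3(BJ)/def2-SVP in the gas phase. It also shows a 7.5 kcal/mol reaction energy in electronic energy between the minima at the two ends of the path at B3LYP-D3(BJ)/def2-SVP in the gas phase.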